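Question: how high is the barrier for the cycloaddition of `N#C[c:2]1[cH:7][cH:4]o[cH:3]1` with `C[N:8]=[O:9]`, and what does each level of theory make of that number and of the reaction energy?

Two bonds have to be made: C4-N8 forms and C3-O9 forms. No bond is broken outright. In the drawn structures C4-C7 drops to a single bond, C2-C3 drops to a single bond, N8-O9 drops to a single bond, and C7-C2 rises to a double bond. The labelled equation is `N#C[c:2]1[cH:7][cH:4]o[cH:3]1.C[N:8]=[O:9]>>C[N:8]1[C@H:4]2O[C@H:3]([C:2](C#N)=[CH:7]2)[O:9]1`. C3 and C4 are the two ring carbons next to the furan oxygen, C2 carries the cyano group, and N8 carries the methyl group. The product `C[N:8]1[O:9][C@@H:3]2O[C@H:4]1[CH:7]=[C:2]2C#N` is bicyclic, with the former furan oxygen as a bridge between C3 and C4. At the saddle point the reacting atoms form a ring of six atoms, and its shape is endo.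

How high is the climb to this saddle point? A convention is needed at this point: barriers are counted from the separated molecules; unless something else is named they are given in electronic energy, in the gas phase, at B3LYP-D3(BJ)/def2-SVP. The optimisation of the saddle point and of the minima on both sides was done there, and the result is a 15.6 kcal/mol barrier in electronic energy above the separated molecules at B3LYP-D3(BJ)/def2-SVP in the gas phase. For the balance between the two sides the same calculation has a reaction energy of -3.1 kcal/mol in electronic energy between the separate, relaxed molecules of the two sides at B3LYP-D3(BJ)/def2-SVP in the gas phase.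

What do the other levels give as single points on these structures? The next basis set with the same functional comes up with a 19.3 kcal/mol barrier in electronic energy above the separated molecules at B3LYP-D3(BJ)/def2-TZVP//B3LYP-D3(BJ)/def2-SVP in the gas phase. Against the geometry's own level, in electronic energy in the gas phase, the change from B3LYP-D3(BJ)/def2-SVP to B3LYP-D3(BJ)/def2-TZVP//B3LYP-D3(BJ)/def2-SVP raises the barrier, counted from the separated molecules, by 3.7 kcal/mol. The two sides are then separated by a reaction energy of 1.0 kcal/mol in electronic energy between the separate, relaxed molecules of the two sides at B3LYP-D3(BJ)/def2-TZVP//B3LYP-D3(BJ)/def2-SVP in the gas phase.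

The range-separated level is next, and it yields an 18.9 kcal/mol barrier in electronic energy above the separated molecules at ωB97X-D/def2-SVP//B3LYP-D3(BJ)/def2-SVP in the gas phase. In electronic energy in the gas phase, the change from B3LYP-D3(BJ)/def2-SVP to ωB97X-D/def2-SVP//B3LYP-D3(BJ)/def2-SVP raises the barrier, counted from the separated molecules, by 3.3 kcal/mol. Its balance is a reaction energy of -6.0 kcal/mol in electronic energy between the separate, relaxed molecules of the two sides at ωB97X-D/def2-SVP//B3LYP-D3(BJ)/def2-SVP in the gas phase.

Two levels with the remaining functional are left. One of them returns an 18.4 kcal/mol barrier in electronic energy above the separated molecules at M06-2X/6-31G(d)//B3LYP-D3(BJ)/def2-SVP in the gas phase, beside a reaction energy of -9.5 kcal/mol in electronic energy between the separate, relaxed molecules of the two sides at M06-2X/6-31G(d)//B3LYP-D3(BJ)/def2-SVP in the gas phase. In electronic energy in the gas phase, the change from B3LYP-D3(BJ)/def2-SVP to M06-2X/6-31G(d)//B3LYP-D3(BJ)/def2-SVP raises the barrier, counted from the separated molecules, by 2.8 kcal/mol. The other one places the saddle point at a 20.2 kcal/mol barrier in electronic energy above the separated molecules at M06-2X/6-311+G(d,p)//B3LYP-D3(BJ)/def2-SVP in the gas phase, and the product side at a reaction energy of -6.2 kcal/mol in electronic energy between the separate, relaxed molecules of the two sides at M06-2X/6-311+G(d,p)//B3LYP-D3(BJ)/def2-SVP in the gas phase. In electronic energy in the gas phase, the change from B3LYP-D3(BJ)/def2-SVP to M06-2X/6-311+G(d,p)//B3LYP-D3(BJ)/def2-SVP raises the barrier, counted from the separated molecules, by 4.6 kcal/mol.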